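Notes to self on this step: `CC/[CH:8]=[CH:3]/[CH:2]=[CH2:4].C=CC(=O)[CH:6]=[CH2:5]>>C=CC(=O)[C@H:6]1[C@H:8](CC)[CH:3]=[CH:2][CH2:4][CH2:5]1`. The bonds to make are C4-C5 and C8-C6, two new bonds joining the two molecules. Nothing on the drawing breaks outright. C3-C8, C4-C2 and C5-C6 each drop to a single bond, and C2-C3 rises to a double bond. Reading round the product: C6, C8, C3, C2, C4 and C5 make a six-membered ring, C8 carries the ethyl group, C6 carries the carbonyl group, and the other vinyl group on that carbonyl stays as drawn.

As drawn, from left to right, this step is a Diels-Alder reaction.

The saddle point I am looking at is the exo one, s-cis at the carbonyl group on C6, with six reacting atoms in its ring. What is "the barrier" of this one saddle point? How high is it, and counted from where? If the geometries stay fixed and only the level of the energy changes, what happens to the number? And where does the path end?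

Convention for everything below: unless the sentence names something else, read every energy as electronic energy at ωB97M-V/def2-TZVP on geometries from B3LYP-D3(BJ)/def2-SVP in the gas phase and every barrier as measured from the separated molecules. For this saddle point the calculation gives a barrier of 14.7 kcal/mol in electronic energy above the separated molecules at ωB97M-V/def2-TZVP//B3LYP-D3(BJ)/def2-SVP in the gas phase.

Two partners offer two starting points, though: the separated molecules, or the complex they form at the reactant end of the path. That complex is a minimum, a zero of its own. Seen from the complex, the saddle point has a barrier of 16.5 kcal/mol in electronic energy above the complex of the two partners at ωB97M-V/def2-TZVP//B3LYP-D3(BJ)/def2-SVP in the gas phase. The gap between the two zeros can also be read at the level of the geometries. Counted from the complex of the two partners the barrier in electronic energy at B3LYP-D3(BJ)/def2-SVP in the gas phase is 3.7 kcal/mol higher than counted from the separated molecules. The depth of the complex is no sharp number here: in a double-zeta basis close partners borrow each other's basis functions, and that lowers both the complex and the transition state by a few kcal/mol against the separated molecules.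

Now back to the separated molecules as the zero, and on to the question of level, with the structures held fixed. One set of structures, the saddle point and the minima on both sides as optimised at B3LYP-D3(BJ)/def2-SVP, gives a barrier in electronic energy above the separated molecules in the gas phase of 7.4 kcal/mol at B3LYP-D3(BJ)/def2-SVP, 6.4 kcal/mol at B3LYP-D3(BJ)/6-31G(d), 10.4 kcal/mol at M06-2X/6-31G(d), 14.3 kcal/mol at ωB97X-D/def2-TZVP and 14.7 kcal/mol at ωB97M-V/def2-TZVP.

Next, the shifts one at a time, each against the level of the geometries. Going from B3LYP-D3(BJ)/def2-SVP to B3LYP-D3(BJ)/6-31G(d)//B3LYP-D3(BJ)/def2-SVP, in electronic energy in the gas phase, moves the barrier, counted from the separated molecules, by 1.0 kcal/mol: the two values count as about the same. Then, going from B3LYP-D3(BJ)/def2-SVP to M06-2X/6-31G(d)//B3LYP-D3(BJ)/def2-SVP, in electronic energy in the gas phase, raises the barrier, counted from the separated molecules, by 3.0 kcal/mol. And for the third, going from B3LYP-D3(BJ)/def2-SVP to ωB97X-D/def2-TZVP//B3LYP-D3(BJ)/def2-SVP, in electronic energy in the gas phase, raises the barrier, counted from the separated molecules, by 6.9 kcal/mol.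

That leaves the far end of the path, the product with its new ring. The step has a reaction energy of -37.9 kcal/mol in electronic energy between the minima at the two ends of the path at ωB97M-V/def2-TZVP//B3LYP-D3(BJ)/def2-SVP in the gas phase. The same path has a reaction energy of -33.7 kcal/mol in electronic energy between the minima at the two ends of the path at B3LYP-D3(BJ)/def2-SVP in the gas phase.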